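`COC(OC)[C@@:6]1(C)[CH2:7][C:2](=O)[O:3]1`

Read off the drawing: C6 carries a methyl group and a dimethoxymethyl group, C7 is a methylene with two hydrogens, C2 carries a carbonyl oxygen, and O3 has nothing beyond its two ring bonds. With labels, the step as drawn is `COC(OC)[C@@:6]1(C)[CH2:7][C:2](=O)[O:3]1>>COC(OC)[C:6](C)=[O:3].O=[C:2]=[CH2:7]`. The step drawn here, read from left to right, is a [2+2] cycloreversion of a beta-lactone to a ketene and a carbonyl compound.

The left side is a single molecule with a four-membered ring, made up of three carbons and one oxygen. Going round it: C6, C7, C2, O3, with O3 joined back to C6. C6 is drawn with a defined configuration and is the one stereocentre of the lactone.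

The right side is two molecules. One is a ketone: C6 is its carbonyl carbon, O3 its carbonyl oxygen, and the methyl and dimethoxymethyl groups are the two substituents on C6, which is no stereocentre in this molecule. The other is the ketene, with C2 at its centre, double-bonded to its oxygen and to the methylene carbon C7.

Two bonds are gone on the product side: C7-C6 breaks and O3-C2 breaks. The new bonds on that side are double bonds: C7-C2 rises to a double bond, and C6-O3 rises to a double bond.

By reaction energy is meant the difference between the separate, relaxed molecules of the two sides; the two levels differ in how the energy is computed, not in the structures: the geometries are those of B3LYP-D3(BJ)/def2-SVP; all energies are electronic energies in the gas phase. This step's reaction energy reads 31.5 kcal/mol at M06-2X/def2-TZVP and 32.9 kcal/mol at ωB97M-V/def2-TZVP; the shift is +1.4 kcal/mol. For this class (167 counted steps), the same change of level shifts the reaction energy by +1.6 kcal/mol in the median, by +1.0 kcal/mol to +2.1 kcal/mol in eight of ten; this step, one of those counted, lies inside that span. Given a further step of the class, the reaction energy at ωB97M-V/def2-TZVP is estimated as the one at M06-2X/def2-TZVP plus 1.6 kcal/mol, allowing 0.6 kcal/mol, as far as that span reaches from the median; the margin tells how well the one level can stand in for the other in this class, not how accurate either is. Worked on this step, 31.5 kcal/mol plus 1.6 kcal/mol makes 33.1 kcal/mol, against 32.9 kcal/mol at ωB97M-V/def2-TZVP, a gap of 0.2 kcal/mol, inside the margin.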